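What has to be made and broken in `CC(=O)c1ccc(/[N:2]=[CH:3]/[O:1][C:6](C)=O)cc1>>CC(=O)c1ccc([N:2]([C:6](C)=O)[CH:3]=[O:1])cc1`?

N2-C6 is the bond to make, and O1-C6 is the bond to break. As drawn, from left to right, this step is a Mumm rearrangement.

Let us read the left side atom by atom. A benzene ring carries two groups opposite each other: an acetyl group, which is a ketone, and N2. N2 has two neighbours, the ring carbon and C3, and a double bond joins it to C3. C3 bears one hydrogen and O1. O1 is a bridge, singly bonded to C3 on one side and to C6 on the other. C6 is the carbonyl carbon of a second acetyl group, with a methyl group and a carbonyl oxygen of its own. This molecule is an isoimide.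

Now the right side, which is an isomer of the left. This molecule is an imide. N2 has three neighbours, the ring carbon, C3 and C6, and it is singly bonded to each. C3 is now a formyl carbon, bearing its hydrogen and O1 as the carbonyl oxygen. C6 heads an acetyl group on nitrogen.

Set the two sides next to each other and the change can be read off. C6 passes from O1 to N2, and O1 and N2 are both attached to C3, so the acetyl group shifts between two neighbours of one carbon. C3-O1 rises to a double bond. C3-N2 drops to a single bond. O1 is a bridging oxygen on the left and a terminal carbonyl oxygen on the right.

Each reaction energy is taken between the reactant and the product, each at its lowest located minimum; both levels are run on one set of geometries, from B3LYP-D3(BJ)/def2-SVP; the comparison is of electronic energies in the gas phase. For this step the calculation gives a reaction energy of -12.4 kcal/mol at B3LYP-D3(BJ)/def2-SVP and of -10.8 kcal/mol at B3LYP-D3(BJ)/def2-TZVP, a shift of +1.6 kcal/mol. Among the 147 steps counted for this class, the shift has its median at +2.1 kcal/mol; +1.2 kcal/mol to +2.8 kcal/mol holds eight of ten; among those counted, this step lies inside that span. For a further step of this class, the estimate of the reaction energy at B3LYP-D3(BJ)/def2-TZVP is the value at B3LYP-D3(BJ)/def2-SVP plus 2.1 kcal/mol; 0.9 kcal/mol is the margin (how far that span reaches from its median); such a margin covers the move from one level to the other and says nothing of the error left at the second. Worked on this step, -12.4 kcal/mol plus 2.1 kcal/mol makes -10.3 kcal/mol, where B3LYP-D3(BJ)/def2-TZVP gives -10.8 kcal/mol; the two values lie 0.5 kcal/mol apart, inside the margin.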